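Take the bonds that have to be made and broken in `Clc1ccc([C:3]#[N+:9][S-:4])cc1.NC(=O)[CH:7]=[CH2:1]>>NC(=O)[C@H:7]1[S:4][N:9]=[C:3](c2ccc(Cl)cc2)[CH2:1]1`. What has to be made? C3-C1 and S4-C7, two new bonds, one from each end of the chain C3, N9, S4 to a carbon of the alkene. What is lost? No bond of the drawing breaks outright. C1-C7 drops to a single bond, and C3-N9, drawn triple on the left, stands as a double bond on the right. Count the atoms and you find a five-membered ring in the product: C7, S4, N9, C3 and C1. The amide group stays on C7, and the chlorophenyl group stays on C3. As drawn, from left to right, this step is a 1,3-dipolar cycloaddition of a nitrile sulfide to an alkene.

Where do the geometries come from? The saddle point and the minima on both sides were optimised at B3LYP-D3(BJ)/def2-SVP, and every other level you meet here is a single point on those geometries. The level is B3LYP-D3(BJ)/def2-SVP in the gas phase and the energies are given in electronic energy, unless something else is named; a barrier is counted from the separated molecules. The transition state is s-cis: the carbonyl group on C7 has its oxygen on the same side of its bond to C7 as the double bond C1-C7. That leaves you with open questions. How high is the barrier at each level? How far apart do the levels put it? And what becomes of the number when you count from another starting point?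

Take the shifts before the barriers themselves. In the calculation, in electronic energy in the gas phase, the change from B3LYP-D3(BJ)/def2-SVP to ωB97M-V/def2-TZVP//B3LYP-D3(BJ)/def2-SVP raises the barrier, counted from the separated molecules, by 4.6 kcal/mol. Now the other single point: in electronic energy in the gas phase, the change from B3LYP-D3(BJ)/def2-SVP to ωB97X-D/6-311+G(d,p)//B3LYP-D3(BJ)/def2-SVP raises the barrier, counted from the separated molecules, by 5.8 kcal/mol.

What are the barriers themselves? Read them in the same order of levels. With the saddle point and the minima on both sides kept as optimised at B3LYP-D3(BJ)/def2-SVP, the barrier in electronic energy above the separated molecules in the gas phase comes to 1.1 kcal/mol at B3LYP-D3(BJ)/def2-SVP, 5.7 kcal/mol at ωB97M-V/def2-TZVP and 6.9 kcal/mol at ωB97X-D/6-311+G(d,p).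

Now the whole step, from the molecules on the left to the ring on the right. What energy does each level assign to it? Your starting value is a reaction energy in electronic energy between the separate, relaxed molecules of the two sides at B3LYP-D3(BJ)/def2-SVP in the gas phase that comes to -46.6 kcal/mol. Next comes a reaction energy in electronic energy between the separate, relaxed molecules of the two sides at ωB97M-V/def2-TZVP//B3LYP-D3(BJ)/def2-SVP in the gas phase that comes to -54.1 kcal/mol. The third entry is a reaction energy in electronic energy between the separate, relaxed molecules of the two sides at ωB97X-D/6-311+G(d,p)//B3LYP-D3(BJ)/def2-SVP in the gas phase that comes to -50.6 kcal/mol.

One last question: what if you start from the complex of the two partners? Back at the geometry's own level, the saddle point has a barrier of 15.3 kcal/mol in electronic energy above the complex of the two partners at B3LYP-D3(BJ)/def2-SVP in the gas phase. Counted from the complex of the two partners the barrier in electronic energy at B3LYP-D3(BJ)/def2-SVP in the gas phase is 14.2 kcal/mol higher than counted from the separated molecules. The depth of the complex is no sharp number here: in a double-zeta basis close partners borrow each other's basis functions, and that lowers both the complex and the transition state by a few kcal/mol against the separated molecules.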